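Start from what is drawn: `C[Se:7]c1ccco1.CC(C)[C:9](=[O:8])[O:6][OH:1]>>C[Se@:7](c1ccco1)=[O:1].CC(C)[C:9]([OH:8])=[O:6]`. Se7 carries a methyl group and a furan ring, joined through the ring carbon next to the ring oxygen. On the other partner, O1 carries H1 and is bonded to O6. O6 is attached to the carbonyl carbon C9, which also bears O8 and an isopropyl group.

As drawn, from left to right, this step is an oxidation of a selenide to the selenoxide by a peracid.

Reading across the arrow, two bonds form, Se7-O1 and H1-O8, and two break, O1-H1 and O1-O6. So O1 leaves the peracid and ends up on Se7, while H1 moves over to O8. Around C9 the drawn pattern swaps: C9-O8 drops to a single bond and O6-C9 rises to a double bond. The acid on the right therefore has O6 as its carbonyl oxygen and O8 as its hydroxyl oxygen. Note to self: H1 does not return to the atom it left, because O1 and O8 are different oxygens.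

Now for the energy of this step. How high is the barrier at its saddle point? And how far apart do different levels put it when the structures stay the same?

Convention for these notes: the setting, unless another is named: electronic energy, ωB97M-V/def2-TZVP//B3LYP-D3(BJ)/def2-SVP, the gas phase, with a barrier measured from the complex of the two partners. The calculation gives this step a 22.5 kcal/mol barrier at ωB97M-V/def2-TZVP//B3LYP-D3(BJ)/def2-SVP in the gas phase, in electronic energy, above the complex of the two partners.

Next, the same structures once more, so I can see the values side by side. With the saddle point and the minima on both sides kept as optimised at B3LYP-D3(BJ)/def2-SVP, the barrier in electronic energy above the complex of the two partners in the gas phase comes to 14.2 kcal/mol at B3LYP-D3(BJ)/def2-SVP, 13.2 kcal/mol at B3LYP-D3(BJ)/6-31G(d), 14.1 kcal/mol at PBE0-D3(BJ)/def2-TZVP and 22.5 kcal/mol at ωB97M-V/def2-TZVP.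

I also want one shift against the geometry's own level on record: from B3LYP-D3(BJ)/def2-SVP to PBE0-D3(BJ)/def2-TZVP//B3LYP-D3(BJ)/def2-SVP the barrier, counted from the complex of the two partners, moves by 0.1 kcal/mol: the two values count as about the same; both barriers are in electronic energy in the gas phase.

Last question: where does the step lead?

The step has a reaction energy of -32.4 kcal/mol at B3LYP-D3(BJ)/def2-SVP in the gas phase, in electronic energy, between the minima at the two ends of the path. It also has a reaction energy of -35.1 kcal/mol at ωB97M-V/def2-TZVP//B3LYP-D3(BJ)/def2-SVP in the gas phase, in electronic energy, between the minima at the two ends of the path.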